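`FC(F)(F)[C:4]#[N+:8][O-:6].COC(=O)[C:5](Cl)=[CH2:2]`

Five atoms carry all the bond changes here, and at the saddle point they close a ring: C4, N8 and O6 from one molecule, C2 and C5 from the other. Written out with labels, the step is `FC(F)(F)[C:4]#[N+:8][O-:6].COC(=O)[C:5](Cl)=[CH2:2]>>COC(=O)[C@:5]1(Cl)[O:6][N:8]=[C:4](C(F)(F)F)[CH2:2]1`. The three-atom unit comes from `FC(F)(F)[C:4]#[N+:8][O-:6]`, where C4 bears the trifluoromethyl group, N8 has the formal positive charge and O6 the formal negative one. The two-atom unit comes from `COC(=O)[C:5](Cl)=[CH2:2]`, where C2 is the methylene end and C5 carries both the chlorine and the ester group.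

Reading the bonds off the drawings: C4-C2 forms and O6-C5 forms. C4-N8 drops to a double bond and C2-C5 drops to a single bond. The product `COC(=O)[C@:5]1(Cl)[O:6][N:8]=[C:4](C(F)(F)F)[CH2:2]1` is a five-membered heterocycle, with chlorine and the ester group now on a carbon that is also bonded to oxygen. At the transition state, the ester carbonyl group is s-cis to the reacting C2-C5 double bond; I note it as given.

Note to self on how the numbers were made: the saddle point and the minima on both sides were optimised at B3LYP-D3(BJ)/def2-SVP in the gas phase, and each of the other levels is a single point on those structures.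

Questions to keep open while reading on. How high is the barrier at the geometry's own level? What does each of the other levels make of the same saddle point? By how much does each of them differ from the geometry's own level?

Convention for everything below: energies are given in electronic energy at B3LYP-D3(BJ)/def2-SVP in the gas phase, unless something else is named, and a barrier is counted from the separated molecules.

Barriers, going through the levels by name: the barrier in electronic energy above the separated molecules in the gas phase, always with the saddle point and the minima on both sides as optimised at B3LYP-D3(BJ)/def2-SVP, comes to 4.3 kcal/mol at B3LYP-D3(BJ)/def2-SVP, 3.3 kcal/mol at B3LYP-D3(BJ)/6-31G(d), 8.4 kcal/mol at M06-2X/6-31G(d), 7.1 kcal/mol at PBE0-D3(BJ)/def2-TZVP, 9.9 kcal/mol at ωB97M-V/def2-TZVP and 8.7 kcal/mol at ωB97X-D/def2-SVP.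

Reaction energies get their own paragraph. The geometry's own level yields a reaction energy in electronic energy between the separate, relaxed molecules of the two sides at B3LYP-D3(BJ)/def2-SVP in the gas phase that comes to -47.4 kcal/mol. With the other basis set on that functional I have a reaction energy in electronic energy between the separate, relaxed molecules of the two sides at B3LYP-D3(BJ)/6-31G(d)//B3LYP-D3(BJ)/def2-SVP in the gas phase that comes to -51.2 kcal/mol. Next in the list is a reaction energy in electronic energy between the separate, relaxed molecules of the two sides at M06-2X/6-31G(d)//B3LYP-D3(BJ)/def2-SVP in the gas phase that comes to -57.9 kcal/mol. Then there is a reaction energy in electronic energy between the separate, relaxed molecules of the two sides at PBE0-D3(BJ)/def2-TZVP//B3LYP-D3(BJ)/def2-SVP in the gas phase that comes to -51.3 kcal/mol. The two remaining levels give a reaction energy in electronic energy between the separate, relaxed molecules of the two sides at ωB97M-V/def2-TZVP//B3LYP-D3(BJ)/def2-SVP in the gas phase that comes to -55.2 kcal/mol and a reaction energy in electronic energy between the separate, relaxed molecules of the two sides at ωB97X-D/def2-SVP//B3LYP-D3(BJ)/def2-SVP in the gas phase that comes to -53.5 kcal/mol.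

Now the shifts of the barrier, same sequence of levels. Set against B3LYP-D3(BJ)/def2-SVP, B3LYP-D3(BJ)/6-31G(d)//B3LYP-D3(BJ)/def2-SVP moves the barrier, counted from the separated molecules, by 1.0 kcal/mol, which counts as about the same, both in electronic energy in the gas phase. Set against B3LYP-D3(BJ)/def2-SVP, M06-2X/6-31G(d)//B3LYP-D3(BJ)/def2-SVP raises the barrier, counted from the separated molecules, by 4.2 kcal/mol, both in electronic energy in the gas phase. Set against B3LYP-D3(BJ)/def2-SVP, PBE0-D3(BJ)/def2-TZVP//B3LYP-D3(BJ)/def2-SVP raises the barrier, counted from the separated molecules, by 2.8 kcal/mol, both in electronic energy in the gas phase. Set against B3LYP-D3(BJ)/def2-SVP, ωB97M-V/def2-TZVP//B3LYP-D3(BJ)/def2-SVP raises the barrier, counted from the separated molecules, by 5.7 kcal/mol, both in electronic energy in the gas phase. Set against B3LYP-D3(BJ)/def2-SVP, ωB97X-D/def2-SVP//B3LYP-D3(BJ)/def2-SVP raises the barrier, counted from the separated molecules, by 4.4 kcal/mol, both in electronic energy in the gas phase.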